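`COc1ccc(/[CH:2]=[CH:9]/[O:4][CH2:6][C:1]#[CH:3])cc1>>COc1ccc([C@H:2]([CH:3]=[C:1]=[CH2:6])[CH:9]=[O:4])cc1`

`CC(C)(C)/[CH:2]=[CH:9]/[O:4][CH2:6][C:1]#[CH:3]>>CC(C)(C)[C@H:2]([CH:3]=[C:1]=[CH2:6])[CH:9]=[O:4]`

Taken from left to right as drawn, the one reaction is a propargyl Claisen-type [3,3]-sigmatropic rearrangement to an allene and so is the other.

One group separates the two reactions: C2 carries a 4-methoxyphenyl group in the 4-methoxyphenyl member and a tert-butyl group in the tert-butyl member. On the left-hand side of each stands an ether: O4 links C9, which is double-bonded to C2, with C6, a methylene carbon attached to C1, and C1 is triple-bonded to the terminal carbon C3. On the right-hand side of each stands an aldehyde with an allene on its alpha carbon: C2 is a saturated carbon bonded to C9 and C3, C9 is the carbonyl carbon, and C3, C1 and C6 make up the allene, with C6 as its methylene end. The right-hand side has a bond that the left-hand side lacks: C2-C3 forms. O4-C6 breaks. C9-O4 rises to a double bond and C2-C9 drops to a single bond. C6-C1 rises to a double bond, and C1-C3, triple on the left, is double on the right. The changed group sits directly on C2, an atom of the new bond, on both sides: on the left on a carbon of the carbon-carbon double bond, on the right on the carbon that also holds C9 and C3.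

Structures are not part of the comparison: reactants and products are those optimised at B3LYP-D3(BJ)/def2-SVP for both levels; lower means further towards the negative; at 1.0 kcal/mol or less apart, two reaction energies are too close to call; either member's reaction energy is a difference between the reactant and the product, each at its lowest located minimum: right-hand side less left-hand side; only the level changes; the reaction energies stay electronic and in the gas phase.

The 4-methoxyphenyl member has a reaction energy of -20.4 kcal/mol at B3LYP-D3(BJ)/def2-SVP, the tert-butyl member one of -23.3 kcal/mol; the tert-butyl member's reaction energy is the lower of the two, by 2.9 kcal/mol.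

At B3LYP-D3(BJ)/def2-TZVP the 4-methoxyphenyl member shows a reaction energy of -20.8 kcal/mol, the tert-butyl member one of -22.3 kcal/mol; the tert-butyl member's reaction energy is the lower of the two, by 1.5 kcal/mol.

The tert-butyl member's reaction energy less the 4-methoxyphenyl member's equals the energy of an exchange on paper, in which the tert-butyl member's reaction runs forwards and the 4-methoxyphenyl member's backwards.

The 4-methoxyphenyl member's reaction energy shifts by -0.4 kcal/mol between B3LYP-D3(BJ)/def2-SVP and B3LYP-D3(BJ)/def2-TZVP; the tert-butyl member's shifts by +1.0 kcal/mol; the difference between the two changes by 1.4 kcal/mol, from -2.9 kcal/mol to -1.5 kcal/mol.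

Within the class (79 counted pairs from 54 reactions), one reaction energy shifts by 0.3 kcal/mol and a pair's difference by 0.4 kcal/mol (median sizes); in eight pairs out of ten the difference changes by 0.9 kcal/mol at most; a lower member is named at B3LYP-D3(BJ)/def2-SVP in 69 pairs; at B3LYP-D3(BJ)/def2-TZVP that member stays lower in 65, gives way in none, and the call is too close in 4; this pair is part of that count.

If a further pair from the class is to be judged, take the difference as it stands at B3LYP-D3(BJ)/def2-SVP and use that value at B3LYP-D3(BJ)/def2-TZVP: eight pairs out of ten stay within 0.9 kcal/mol; the lower member stays the lower in 65 of 69 pairs that can be ranked; in this class one reaction energy alone shifts no more than a difference changes: 0.3 kcal/mol against 0.4 kcal/mol in the median; whether either level is right in itself, these counts do not say.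

Carried over unchanged, this pair's difference would be off by 1.4 kcal/mol, outside the 0.9 kcal/mol allowed; at B3LYP-D3(BJ)/def2-SVP as at B3LYP-D3(BJ)/def2-TZVP, the lower reaction energy belongs to the tert-butyl member.

How often such an estimate holds was counted on some computed cases of the class; for further cases it may hold less often.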